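`C=CC[N:3]=[N+:8]=[N-:7].Fc1c(F)c(F)c([C:6]#[CH:9])c(F)c1F`

Five atoms make up the ring in which the bonds change at the saddle point: N3, N8 and N7 of the azide, and C6 and C9 of the alkyne, in the reaction `C=CC[N:3]=[N+:8]=[N-:7].Fc1c(F)c(F)c([C:6]#[CH:9])c(F)c1F>>C=CC[n:3]1[n:8][n:7][c:6](-c2c(F)c(F)c(F)c(F)c2F)[cH:9]1`. As drawn, from left to right, this step is a 1,3-dipolar cycloaddition of an azide to an alkyne.

Take the two partners one at a time. The azide `C=CC[N:3]=[N+:8]=[N-:7]` is allyl azide: N3 carries the allyl group, N8 in the middle bears the formal plus charge, and N7 at the end bears the formal minus charge. The alkyne `[CH:9]#[C:6]c1c(F)c(F)c(F)c(F)c1F` has its triple bond between C6 and C9; C6 carries the pentafluorophenyl ring and C9 carries the lone hydrogen. Two new bonds are needed, N3-C9 and N7-C6. So the allyl nitrogen ends up on the carbon with the hydrogen, and the end nitrogen ends up on the carbon with the ring. Neither the allyl double bond nor the fluorines on the ring change anywhere in the drawing. The product `C=CCn1cc(-c2c(F)c(F)c(F)c(F)c2F)nn1` is a triazole, a five-membered ring of three nitrogens and two carbons, with the allyl group on one nitrogen and the pentafluorophenyl ring on a carbon.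

For anyone planning to make this triazole, the drawing leaves two plain questions open. How high is the barrier on the way to that ring? And how far does that number differ when the energy of the same structures is worked out at other levels?

The saddle point and the minima on both sides were optimised at B3LYP-D3(BJ)/def2-SVP, and every other level is a single point on those structures. Here the level is B3LYP-D3(BJ)/def2-SVP in the gas phase, energies are told in electronic energy and a barrier is measured from the separated molecules, save where something else is named. The starting figure is a barrier of 12.2 kcal/mol at B3LYP-D3(BJ)/def2-SVP in the gas phase, in electronic energy, above the separated molecules. Now the single points. The first of them comes out as a barrier of 15.9 kcal/mol at M06-2X/6-31G(d)//B3LYP-D3(BJ)/def2-SVP in the gas phase, in electronic energy, above the separated molecules. Next in line stands a barrier of 18.3 kcal/mol at ωB97M-V/def2-TZVP//B3LYP-D3(BJ)/def2-SVP in the gas phase, in electronic energy, above the separated molecules. The last of the three is a barrier of 18.2 kcal/mol at ωB97X-D/6-311+G(d,p)//B3LYP-D3(BJ)/def2-SVP in the gas phase, in electronic energy, above the separated molecules.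

Anyone planning a route also asks what lies between the two ends of the step. The starting figure for that is a -75.5 kcal/mol reaction energy at B3LYP-D3(BJ)/def2-SVP in the gas phase, in electronic energy, between the separate, relaxed molecules of the two sides. The first single point brings a -81.2 kcal/mol reaction energy at M06-2X/6-31G(d)//B3LYP-D3(BJ)/def2-SVP in the gas phase, in electronic energy, between the separate, relaxed molecules of the two sides. The second brings a -75.5 kcal/mol reaction energy at ωB97M-V/def2-TZVP//B3LYP-D3(BJ)/def2-SVP in the gas phase, in electronic energy, between the separate, relaxed molecules of the two sides. The third brings a -76.1 kcal/mol reaction energy at ωB97X-D/6-311+G(d,p)//B3LYP-D3(BJ)/def2-SVP in the gas phase, in electronic energy, between the separate, relaxed molecules of the two sides.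

Now set each single point beside the level that found the structures, in the same order as before. With the first single point, from B3LYP-D3(BJ)/def2-SVP to M06-2X/6-31G(d)//B3LYP-D3(BJ)/def2-SVP the barrier, counted from the separated molecules, rises by 3.7 kcal/mol; both barriers are in electronic energy in the gas phase. With the second, from B3LYP-D3(BJ)/def2-SVP to ωB97M-V/def2-TZVP//B3LYP-D3(BJ)/def2-SVP the barrier, counted from the separated molecules, rises by 6.1 kcal/mol; both barriers are in electronic energy in the gas phase. With the third, from B3LYP-D3(BJ)/def2-SVP to ωB97X-D/6-311+G(d,p)//B3LYP-D3(BJ)/def2-SVP the barrier, counted from the separated molecules, rises by 6.0 kcal/mol; both barriers are in electronic energy in the gas phase.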